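`[Pd+:4]<-1([C@@H:2]([CH2:6]c2nc3c(n2[C@H]2O[C@@H]([C@H]([C@H]2O)O)CO)cc(c(Br)c3)Br)C(=O)OC)<-[P:1](C)(CCC[P:3]1(C)C)C`

Next to Pd4 sit P1, P3 and C2. C2 carries a methyl ester and a hydrogen, and its neighbour C6 carries H6, a second hydrogen and a benzimidazole ring system with two bromines and a five-membered sugar ring on nitrogen. The step under discussion is this one:

`[Pd+:4]<-1([C@@H:2]([CH2:6]c2nc3c(n2[C@H]2O[C@@H]([C@H]([C@H]2O)O)CO)cc(c(Br)c3)Br)C(=O)OC)<-[P:1](C)(CCC[P:3]1(C)C)C>>[PdH+:4]<-1<-2(<-[P:3](C)(CCC[P:1]2(C)C)C)<-[CH:6](c2nc3cc(c(Br)cc3n2[C@H]2O[C@@H]([C@H]([C@H]2O)O)CO)Br)=[CH:2]1C(OC)=O`

The change drawn is a beta-hydride elimination at cationic palladium. An arrow in the drawing marks a ligand atom that lends electrons to the metal, and neighbouring carbons with arrows are held side-on as one unit. Both energies and geometries are those of OrbMol v2, which is a neural network potential. At the start Pd4 carries bis(dimethylphosphino)propane. The notation names the core alone: the metal, both phosphorus atoms, C2 and C6; H6 takes its name from the carbon it starts on. The sugar ring with its hydroxyl groups and hydroxymethyl arm, and both bromines, stay unchanged from start to end.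

Which bonds change in the step? As drawn, Pd4-H6 forms, and C6-H6 breaks; C6 joins Pd4 as part of the bound alkene. What holds H6 before the step begins? The drawing leaves it out, but at the start H6 and C6 are already held by Pd4, an agostic contact. Which atoms face each other across the metal? On Pd4, C2 lies opposite P3 at the start and the former H6 opposite P1 at the end, and no rearranged form was computed. How do the ester and the benzimidazole stand on the alkene at the end? At the end the two groups on the bound alkene stand on opposite sides of the double bond. What charge does the complex bear? The whole holds one positive charge, and no counterion was included.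

Now the shape at the three points, beginning with the moving hydrogen. C6-H6 passes from 1.19 Å in the first minimum to 1.72 Å in the transition state. Pd4-H6 goes from 1.58 Å at the transition state to 1.57 Å in the second minimum. Then come the carbons. Pd4-C6 moves from 2.33 Å in the first minimum to 2.28 Å in the transition structure. Pd4-C2 passes from 2.06 Å through 2.18 Å in the transition structure to 2.31 Å. At the saddle point C2-C6 is 1.41 Å; it is 1.50 Å in the first minimum and 1.37 Å in the second minimum. Last comes the chelate. Pd4-P1 moves from 2.26 Å in the first minimum to 2.33 Å at the saddle point and to 2.37 Å in the second minimum. Pd4-P3 is 2.34 Å in the first minimum, 2.27 Å in the transition state and 2.24 Å in the second minimum.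

The energies close the account. OrbMol v2 approximates ωB97M-V/def2-TZVPD; a small network taught at that level on similar steps corrected the electronic energies. Electronic energies contain no zero-point energy, while a hydrogen moves in this step. The scale is gas-phase electronic energy, from the starting form. The path begins with a climb of 6.6 kcal/mol to the saddle point. A single initial conformer stands behind the barrier. Counted from the start, the final form is 4.7 kcal/mol higher. One barrier of the step, forward or back, lies near the method's error.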